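One bond has to be made in `C/[N:6]=[C:3](\C)[CH-:2][N+:1]#[C:7]c1ccccc1F>>C[n:6]1[c:3](C)[cH:2][n:1][c:7]1-c1ccccc1F`, namely C7-N6, and none has to be broken outright: C2-C3, C7-N1 and C3-N6 remain bonds between the same atoms and change their order. The step drawn here, read from left to right, is a ring closure of a C-imidoyl nitrile ylide to an imidazole.

The reactant is an open chain of five heavy atoms, running C7, N1, C2, C3, N6. C7 bears an ortho-fluorophenyl group and is joined by a triple bond to N1, which carries the positive formal charge. N1 is singly bonded to C2, a carbon with one hydrogen and the negative formal charge. C2 is singly bonded to C3, which bears a methyl group and is joined by a double bond to N6. N6 carries a second methyl group and has no other substituent. The reacting ends of the chain are therefore C7 and N6, and the atoms between them supply the rest of the new ring.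

The product holds a five-membered imidazole ring and carries no formal charge. The new bond C7-N6 closes that ring, so N6 now bears its methyl group and two ring bonds, while C7 bears the ortho-fluorophenyl group between the two nitrogens. In a Kekulé drawing of the ring, C2-C3 is a double bond, C7-N1 is a double bond in place of the triple bond, and C3-N6 is a single bond in place of the double bond. N1 bears no substituent, C2 keeps its hydrogen and C3 keeps its methyl group.

Both barriers are electronic energies in the gas phase, counted from the reactant at its lowest located minimum, on geometries from B3LYP-D3(BJ)/def2-SVP. Between M06-2X/def2-TZVP and ωB97M-V/def2-TZVP this step's barrier moves by +0.8 kcal/mol: from 2.6 kcal/mol to 3.4 kcal/mol. That move has a median of -1.4 kcal/mol in its class (42 steps computed alike) and runs from -1.8 kcal/mol to +0.9 kcal/mol in eight of ten: this step lies inside that span. The barrier at M06-2X/def2-TZVP with the class's median added came within 2.3 kcal/mol of the barrier at ωB97M-V/def2-TZVP in eight of ten or more of these steps: allow for as much on a next step of the class. This step's own sum, 1.2 kcal/mol, misses its barrier at ωB97M-V/def2-TZVP by 2.2 kcal/mol: within the allowance; taken as it is, the barrier at M06-2X/def2-TZVP misses that at ωB97M-V/def2-TZVP by 0.8 kcal/mol; this step is itself among the 42 steps counted.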